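`FC(F)(F)[C:8]1=[C:5](C(F)(F)F)[C@@:7]2(c3cccc(Cl)c3)O[C@@H:3]1[CH:2]=[CH:9]2>>FC(F)(F)[c:8]1[c:5](C(F)(F)F)[c:7](-c2cccc(Cl)c2)o[cH:3]1.[CH:9]#[CH:2]`

`COC(=O)C[C@:7]12O[C@H:3]([CH:2]=[CH:9]1)[C:8](C(F)(F)F)=[C:5]2C(F)(F)F>>COC(=O)C[c:7]1o[cH:3][c:8](C(F)(F)F)[c:5]1C(F)(F)F.[CH:9]#[CH:2]`

The two reactions shown share their class: either one, taken from left to right as drawn, is a retro-Diels-Alder loss of an alkyne from a 7-oxanorbornadiene to a furan.

One group separates the two reactants: C7 carries a 3-chlorophenyl ring in the 3-chlorophenyl member and a (methoxycarbonyl)methyl chain in the (methoxycarbonyl)methyl member. The left-hand side of each reaction is a single bicyclic molecule, a six-membered carbon ring of C7, C5, C8, C3, C2 and C9 with an oxygen bridging C7 and C3. C5 and C8 each bear a trifluoromethyl group and share a double bond; C2 and C9 share the other double bond. The right-hand side is two molecules: a furan, whose five-membered ring holds the oxygen with C7, C5, C8 and C3, and the alkyne, made of C9 and C2 with one hydrogen on each.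

In both members C7-C9 and C3-C2 break, and no bond appears between atoms that were unbonded on the left. C7-C5 and C8-C3 rise to double bonds, C5-C8 drops to a single bond, and C2-C9 rises to a triple bond.

The changed group sits directly on C7, an atom whose bonds change, on both sides: a bridgehead carbon on the left, a furan carbon next to the oxygen on the right. In the 3-chlorophenyl member a ring carbon is the atom attached to C7, and the chlorine stands further off on that ring. In the (methoxycarbonyl)methyl member a methylene carbon is attached to C7, and the ester group stands beyond it.

Two reaction energies within 1.0 kcal/mol of each other are too close to call; otherwise the more negative one is named as the lower; the four reaction energies are computed at B3LYP-D3(BJ)/def2-SVP for the gas phase; neither kind of energy has structures of its own: structures and harmonic frequencies are those of B3LYP-D3(BJ)/def2-SVP; for both members the reaction energy is taken between the separate, relaxed molecules of the two sides, right-hand side less left-hand side; each free energy is that of ideal gases at 1 atm and 298.15 K; one molecule ends as two in both reactions: translation and rotation are gained at the cost of vibration, a gain of entropy that the free energy counts and the electronic energy does not.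

The 3-chlorophenyl member has a reaction energy of 12.1 kcal/mol in electronic energy, the (methoxycarbonyl)methyl member one of 14.3 kcal/mol: the 3-chlorophenyl member is lower in reaction energy by 2.2 kcal/mol.

The reaction energies in free energy are -2.0 kcal/mol (the 3-chlorophenyl member) and -1.1 kcal/mol (the (methoxycarbonyl)methyl member); with a difference of 0.9 kcal/mol no lower member is named.

On paper, the (methoxycarbonyl)methyl member's reaction forwards and the 3-chlorophenyl member's backwards add up to an exchange, whose energy is the (methoxycarbonyl)methyl member's reaction energy less the 3-chlorophenyl member's.

On going from electronic energy to free energy the reaction energy of the 3-chlorophenyl member shifts by -14.1 kcal/mol, the one of the (methoxycarbonyl)methyl member by -15.4 kcal/mol; the difference between the two changes by 1.3 kcal/mol, from +2.2 kcal/mol to +0.9 kcal/mol.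

For this class the count runs over 202 pairs, which draw on 157 reactions: the median sizes are 15.3 kcal/mol for the shift of a reaction energy and 0.3 kcal/mol for the change of a difference; in eight pairs out of ten the change stays at 1.3 kcal/mol or less; of 108 pairs with a lower member in electronic energy, that member is still the lower in free energy in 94, the other one in none, and the call is too close in 14; this pair was itself counted.

Given a further pair from this class, the difference in electronic energy is kept as the estimate in free energy, with 1.3 kcal/mol either way covering eight cases out of ten; in 94 of the 108 ranked pairs the lower member stays the same; single reaction energies are shifted at least twice as much, 15.3 kcal/mol against 0.3 kcal/mol in the median; the 1.3 kcal/mol reflects how the differences scatter, not how accurate the harmonic treatment is.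

Carried over unchanged, this pair's difference would be off by 1.3 kcal/mol, within the 1.3 kcal/mol allowed; in electronic energy the lower reaction energy belongs to the 3-chlorophenyl member; in free energy the call is too close.

How often such an estimate holds was counted on some computed cases of the class; for further cases it may hold less often.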